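Which bonds have to be made and broken when `COC(=O)O[c:2]1nc[cH:4][n:7][n:1]1.COCC[C:8]#[CH:5]>>COCC[c:8]1[cH:4]cn[c:2](OC(=O)OC)[cH:5]1.[N:7]#[N:1]` is read from left to right?

C2-C5 and C4-C8 are the two bonds that form, and C2-N1 and N7-C4 are the two that break. As drawn, from left to right, this step is a Diels-Alder reaction of a triazine or pyridazine with an alkyne in which dinitrogen leaves in the same kinetic step. From the saddle point the path followed at this level leads down to the aromatic ring and dinitrogen and passes the bicyclic adduct's geometry without stopping at a minimum.

Let us take the molecules one at a time, starting on the left. The molecule `COC(=O)O[c:2]1nc[cH:4][n:7][n:1]1` is a triazine, a six-membered ring with three nitrogen atoms, and N1 and N7 are neighbours in that ring. C2, bonded to N1, carries the oxygen of a methyl carbonate group. C4, bonded to N7, carries a hydrogen. Its partner `[CH:5]#[C:8]CCOC` is a terminal alkyne with a triple bond between C5 and C8. C5 carries a hydrogen, and C8 carries a two-carbon chain that ends in a methoxy group.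

Two molecules stand on the right as well. The molecule `COCC[c:8]1[cH:4]cn[c:2](OC(=O)OC)[cH:5]1` is a pyridine, a six-membered ring with one nitrogen atom. Its ring is built from C2 and C4, the two remaining ring atoms of the triazine, an unlabelled nitrogen and an unlabelled carbon, and C5 and C8 of the alkyne. The hydrogen-bearing alkyne carbon C5 is the one joined to C2, which bears the carbonate group, and the chain-bearing carbon C8 is the one joined to C4. C5-C8, a triple bond in the alkyne, is a ring bond of the pyridine. The other product, `[N:7]#[N:1]`, is dinitrogen, with N1 and N7 joined by a triple bond.

The level is B3LYP-D3(BJ)/def2-SVP in the gas phase, for geometries and harmonic frequencies too; the two reaction energies told here are taken between the separate, relaxed molecules of the two sides, as the product side's energy less the reactant side's; in this class two molecules become two others; 298.15 K, every species an ideal gas at 1 atm. For this step the calculation gives a reaction energy of -100.9 kcal/mol in electronic energy and of -97.0 kcal/mol in free energy: its correction is +3.9 kcal/mol. Of this correction +1.5 kcal/mol is zero-point energy and thermal enthalpy and +2.4 kcal/mol the entropy term. Leaving the class aside and counting all 2,071 computed steps in which two molecules become two others, none larger than 23 non-hydrogen atoms, the median of the corrections is +1.9 kcal/mol and four in five fall between +0.1 kcal/mol and +3.7 kcal/mol; so a step of no known class is estimated by its electronic reaction energy plus 1.9 kcal/mol, with 1.8 kcal/mol as the margin. A step run backwards has the opposite correction, though, so that estimate holds only for steps like those counted. In this class by itself 156 steps are counted: a median correction of +3.9 kcal/mol, with four in five from +2.1 kcal/mol to +4.9 kcal/mol; this step lies inside that range. With the class known, add 3.9 kcal/mol to a further step's electronic reaction energy to get the one in free energy, with a margin of 1.8 kcal/mol (how far that range reaches from its median); it is the correction's spread that the margin measures: how accurate the reaction energy is at this level is another matter. Worked on this step, the rule by the count of molecules gives -99.0 kcal/mol; computed: -97.0 kcal/mol; 2.0 kcal/mol apart, outside the count's margin of 1.8 kcal/mol. With the class's median, -100.9 kcal/mol plus 3.9 kcal/mol, the estimate for this step, -97.0 kcal/mol, meets the computed value to the tenth; the nearer estimate is the class's.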